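`C[N:4]=[C:5]=O.O[C:7](O)=[O:2]`

Four atoms carry every change in this step: N4, C5, O2 and C7, and at the saddle point they form a ring of four atoms. What do the drawn structures say about them? In `C[N:4]=[C:5]=O` the nitrogen N4 bears a methyl group and is doubly bonded to C5, which holds a further doubly bonded oxygen. In `O[C:7](O)=[O:2]` the carbon C7 bears two hydroxyl groups and the doubly bonded oxygen O2. The product `C[N:4]1[C:5](=O)[O:2][C:7]1(O)O` has N4 joined to C7 and C5 joined to O2. Two bonds form, then: N4-C7 is a new bond, and C5-O2 is a new bond. C7-O2 drops to a single bond, and N4-C5 drops to a single bond as well. The second oxygen on C5 and both hydroxyl groups on C7 stay where they were.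

What has to be fixed before any height can be quoted for this saddle point? The convention of the energies: unless something else is named, an energy here is an electronic energy at B3LYP-D3(BJ)/def2-SVP in the gas phase, and a barrier is counted from the separated molecules. The geometries were found at B3LYP-D3(BJ)/def2-SVP, and every other level named below is a single point on them.

How high is the barrier at the geometry's own level, and what does each of the other levels make of the same structures? In the calculation, the barrier in electronic energy above the separated molecules in the gas phase, always with the saddle point and the minima on both sides as optimised at B3LYP-D3(BJ)/def2-SVP, comes to 31.5 kcal/mol at B3LYP-D3(BJ)/def2-SVP, 35.4 kcal/mol at B3LYP/def2-SVP, 35.3 kcal/mol at M06-2X/def2-TZVP and 33.0 kcal/mol at ωB97M-V/def2-TZVP.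

Two of these levels differ only in the dispersion term. What does that term do here? Computed, at B3LYP-D3(BJ)/def2-SVP, in electronic energy, the D3(BJ) dispersion term lowers the barrier, counted from the separated molecules, by 4.0 kcal/mol.

Next come the two levels with another functional and another basis set. What is the shift for each against the geometry's own level? For one of them, going from B3LYP-D3(BJ)/def2-SVP to M06-2X/def2-TZVP//B3LYP-D3(BJ)/def2-SVP, in electronic energy in the gas phase, raises the barrier, counted from the separated molecules, by 3.8 kcal/mol. For the other, going from B3LYP-D3(BJ)/def2-SVP to ωB97M-V/def2-TZVP//B3LYP-D3(BJ)/def2-SVP, in electronic energy in the gas phase, raises the barrier, counted from the separated molecules, by 1.5 kcal/mol.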